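The reactant `[CH3:4][CH2:6][O:2]C(C)=O` is an ester whose single-bonded oxygen O2 carries a two-carbon chain. The inner carbon of that chain, C6, is bonded to O2, to the methyl carbon C4 and to two hydrogens, one of them H6. On the other side of O2 sits the acetyl group, which takes no part in the bond changes as drawn. In the labelled reaction `CC(=O)[O:2][CH2:6][CH3:4]>>CC(=O)[O+:2]=[CH-:6].[CH4:4]` the methyl group departs with a hydrogen of its neighbour. C4-C6 breaks, C6-H6 breaks, and C4-H6 forms, so that methane `[CH4:4]` is released. What remains is `[CH-:6]=[O+:2]C(C)=O`, drawn with a formal negative charge on C6 and a formal positive charge on O2. C6-O2 rises to a double bond in that drawing. The three reacting atoms C4, C6 and H6 form a three-membered ring at the transition state.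

The forecaster reasoned that two strong bonds would be given up for a single new one. It reasoned that the fragment left behind would be a divalent carbon helped by the lone pair of the neighbouring oxygen. The climb was therefore expected to be costly. The forecaster judged that the transition state should sit late, close to the separated methane and its partner. On the sequence, the forecaster thought that the hydrogen could reach C4 only once the methyl group had swung away. It therefore expected the carbon-carbon bond to change before the bond from C6 to the hydrogen. All of this was expected to happen in a single passage over one saddle, with no hidden intermediate.

Two conventions are needed for following the path. For the energies, unless something else is named, an energy here is an electronic energy at B3LYP-D3(BJ)/def2-SVP in the gas phase, and a barrier is counted from the minimum at the reactant end of the path. For the bonding, charges are IAO charges and bond orders are Wiberg bond orders in the IAO basis.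

The place to start is the three-atom ring near the reactant end, with attention to the distance between C4 and C6 and to where H6 stands. The calculation gives this geometry: at 6% of the stretch of the path in which the bonds change the electronic energy at B3LYP-D3(BJ)/def2-SVP in the gas phase is 68.8 kcal/mol above the minimum at the reactant end of the path, with C4-H6 at 1.91 Å (bond order 0.03), C6-H6 at 1.09 Å (0.91), C4-C6 at 2.15 Å (0.87).

The next question is where the top of the path lies. According to the calculation, the transition state lies at 34% of the stretch of the path in which the bonds change. On the position of the saddle, the blind forecast that the transition state would be late does not hold: judged by how far the bond changes have come, the transition state is central.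

The height of that saddle comes next. The calculation gives a barrier of 92.4 kcal/mol in electronic energy above the minimum at the reactant end of the path at B3LYP-D3(BJ)/def2-SVP in the gas phase. A single-point energy on the same geometry gives a barrier of 94.9 kcal/mol in electronic energy above the minimum at the reactant end of the path at ωB97M-V/def2-TZVP//B3LYP-D3(BJ)/def2-SVP in the gas phase. On the height, the blind forecast of 85.0 kcal/mol for the barrier in electronic energy above the minimum at the reactant end of the path at B3LYP-D3(BJ)/def2-SVP in the gas phase came out 7.4 kcal/mol too low.

Beyond the saddle, the thing to look at is which carbon now holds H6 and how much bonding is left between the two carbons. In the middle of the stretch, at 50% of the stretch of the path in which the bonds change the electronic energy at B3LYP-D3(BJ)/def2-SVP in the gas phase is 90.6 kcal/mol above the minimum at the reactant end of the path, with C4-H6 at 1.15 Å (bond order 0.68), C6-H6 at 1.48 Å (0.27), C4-C6 at 2.39 Å (0.29).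

Two questions about the course of the path remain. How many stages does it have? On that count, the blind forecast that the path would run in one stage holds: along the path the bonds change in one stage. Which of the two breaking bonds goes ahead of the other? On the sequence, the forecast that C4-C6 would change before C6-H6 along the path has the numbers leaning its way: the lengths put C4-C6 ahead, but the bond orders fall nearly together, so the lead is not enough on every measure for a firm call.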